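I begin with what the forecaster could see: the structures and the two bonds that change. It could see no number of the calculation. I write the step out: `C1(CCCCC1)NC(c1c(c(n(n1)-c1cc(Cl)c(Cl)cc1)-n1c(cc[c:6]1[Cl:9])Cl)C)=O.c1ccc[n-:1]1>>c1c(c(Cl)cc(c1)-n1c(c(c(C(NC2CCCCC2)=O)n1)C)-n1c(cc[c:6]1-[n:1]1cccc1)Cl)Cl.[Cl-:9]`

In kind, the step is an attack of an anionic nucleophile at a halogen-bearing aromatic carbon.

I read the drawing. C6 carries Cl9 in the substrate. N1 carries the negative charge of the pyrrolide. C6-N1 forms. C6-Cl9 breaks. The other ring chlorine stays in the product, and so do the pyrazole and the amide.

Now I follow the forecaster. The forecaster reasoned that the attacked ring would hold extra negative charge poorly. It thought the pyrazole would help by induction alone. It assumed that no strong acceptor would stabilise an addition intermediate. The forecaster pictured one transition state with the old bond stretching and the new one forming. It expected the pyrrolide to sit tightly against the amide hydrogen. Reaching C6 would give up much of that stabilisation. The attack should also disturb the ring under attack. Those costs should outweigh the reactive anion and the decent leaving group. It expected an unactivated ring to push the transition state toward an advanced state on both bonds. It expected C6-Cl9 to be clearly stretched and C6-N1 to be well developed.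

That is the forecast. I turn to the numbers, one at a time.

The scale is gas-phase free energy (298 K, 1 atm, Grimme's treatment of low modes), from the complex of both partners, unless noted. The origin of the energies and geometries is the neural network potential OrbMol v2.

How high is the step? The calculation shows a 21.9 kcal/mol barrier. The blind forecast of 30.0 kcal/mol for the barrier was 8.1 kcal/mol too high. The step as a whole comes to a reaction energy of -30.8 kcal/mol from one end of the path to the other, the products lying together as one complex. A single initial conformer lies behind the barrier.

Now the charge and the bonds. Charges and Wiberg bond orders stem from GFN2-xTB. Where has the charge gone? The pyrrolide has given up charge at the saddle point, and the substrate has taken up charge at the saddle point.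

The forming bond comes next. I note C6-N1 of length 1.40 Å at the path's product end. The saddle point shows a C6-N1 distance of 1.89 Å at the saddle point. The guess of 1.80 Å for C6-N1 lay 0.09 Å too short. The same picture carries a bond order of 0.44 for C6-N1.

The breaking bond is the last question. I write down C6-Cl9 measuring 1.70 Å at the reactant end of the path. The saddle point carries a bond order of 0.86 for C6-Cl9 in the transition structure. Its geometry has C6-Cl9 measuring 1.81 Å at the transition state. The guess of 2.15 Å for C6-Cl9 lay 0.34 Å too long. The potential was trained to match ωB97M-V in def2-TZVPD. One shift fitted to DFT on related steps lowered the energy of the saddle point by three tenths of a kcal/mol.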